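Exam question: which bonds change when the two partners react, and how do they change along the reaction path?

Answer: at the reactant end of the path stand the ring compound `CCCC1=CCCC=C1C` and the alkyne `C#CCl`. The full reaction, with its reacting atoms labelled, is `CCC[C:4]1=[CH:5][CH2:11][CH2:3][CH:9]=[C:7]1C.Cl[C:8]#[CH:10]>>CCC[c:4]1[cH:5][cH:11][cH:3][cH:9][c:7]1C.Cl[CH:8]=[CH2:10]`. As drawn, from left to right, this step is a transfer of two hydrogens from a cyclohexadiene to an alkyne, drawn as one step.

The ring of the reactant has six carbon atoms, in the sequence C4, C5, C11, C3, C9 and C7. As drawn, C4-C5 and C9-C7 are its double bonds, while C11 and C3 are two neighbouring saturated ring carbons. H11 is bonded to C11 and H3 to C3. C4 carries a propyl chain and its neighbour C7 a methyl group. In the alkyne, C8 carries the chlorine, C10 carries a hydrogen, and C10-C8 is drawn as a triple bond.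

Reading the two sides of the reaction against each other, H11 moves from C11 to C10 and H3 moves from C3 to C8. Two bonds form, H11-C10 and H3-C8, and two break, H11-C11 and C3-H3. The alkyne becomes the alkene `[CH2:10]=[CH:8]Cl`, in which C10-C8 is drawn as a double bond. The ring becomes `CCCc1ccccc1C`, a benzene ring with the propyl chain and the methyl group still in place. Open at this stage are where the transition state lies and in what sequence these bonds change.

Here the level is B3LYP-D3(BJ)/def2-SVP in the gas phase, energies are told in electronic energy and a barrier is measured from the complex of the two partners, save where something else is named. The bond orders are of Wiberg's kind, in the IAO basis.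

In the calculation, for the four bonds that carry H11 and H3, at 5% of the stretch of the path in which the bonds change, the electronic energy at B3LYP-D3(BJ)/def2-SVP in the gas phase is 15.8 kcal/mol above the complex of the two partners, with H11-C10 at 1.93 Å (bond order 0.05), H3-C8 at 1.93 Å (0.05), H11-C11 at 1.10 Å (0.88), C3-H3 at 1.11 Å (0.88).

Where on the path does the transition state lie? The transition state comes at 44% of the stretch of the path in which the bonds change. The climb to this saddle point comes out as a barrier of 26.3 kcal/mol above the complex of the two partners, in electronic energy at B3LYP-D3(BJ)/def2-SVP in the gas phase. A second computed value stands beside it, a barrier of 35.7 kcal/mol above the complex of the two partners, in electronic energy at ωB97M-V/def2-TZVP//B3LYP-D3(BJ)/def2-SVP in the gas phase.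

How far have the four bonds come at that saddle point? At the transition state the four forming and breaking bonds stand, on average, at 31% of their change in bond order; under 40% counts as early and over 60% as late, so it is early; the per cent of the stretch measures something else, the place on the way.

Do the two new bonds, H3-C8 and H11-C10, change together or one after the other? Along the path H3-C8 and H11-C10 change together. And the two bonds that break, C3-H3 and H11-C11? Along the path C3-H3 and H11-C11 change together. Along the path the bonds change in one stage.

Back at C10 and C8, the two alkyne carbons, at 74% of the stretch of the path in which the bonds change, the electronic energy at B3LYP-D3(BJ)/def2-SVP in the gas phase is 15.2 kcal/mol below the complex of the two partners, with H11-C10 at 1.10 Å (bond order 0.83), H3-C8 at 1.09 Å (0.82), H11-C11 at 1.73 Å (0.09), C3-H3 at 1.66 Å (0.11). At 74% of that stretch the path is not yet at its end: the energy there lies 49.1 kcal/mol above the minimum at the product end of the path. The calculation gives a reaction energy of -64.3 kcal/mol between the minima at the two ends of the path, in electronic energy at B3LYP-D3(BJ)/def2-SVP in the gas phase.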